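A: Read the drawing first: `CO[C:3]1=[CH:1][CH:6]=[CH:9][C@@H:7]1[SiH:8](C)C>>CO[C:3]1=[CH:7][C@@H:9]([SiH:8](C)C)[CH:6]=[CH:1]1`. The dimethylsilyl group stands on C7, which also carries one hydrogen. The methoxy group stands on C3, the ring neighbour of C7, and C9, on the other side of C7, carries one hydrogen. Both sides are five-membered rings.

B: What changes from left to right?

A: Si8-C7 breaks and Si8-C9 forms. C7-C3 rises to a double bond, and so does C6-C1, while C9-C6 and C1-C3 each drop to a single bond. In the product the silyl group stands on C9, with C7 between it and C3.

The step drawn here, read from left to right, is a [1,5]-sigmatropic shift of a silyl group around a cyclopentadiene ring.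

B: What would one expect from these structures?

A: The forecaster reasoned that silicon should be an excellent migrating group. It pictured the silicon bridging C7 and C9 in the transition state, with an anion-like ring beneath. The forecaster expected an easy climb.

B: And the methoxy group on C3?

A: The forecaster argued that the oxygen lone pair should feed the anion-like ring, and mistook that for help, though π donation tends to destabilise such a ring. That supposed help was expected to shave a little off the barrier of the bare ring.

B: What of the two ends?

A: The forecaster judged the two isomers to be close in energy, and it assigned the product a slightly lower energy. It reasoned that the double bond bearing the methoxy group should be flanked by carbon on both sides in the product.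

B: How high is the climb?

A: Barriers are counted from the reactant at its lowest located minimum; unless something else is named they are given in electronic energy, in the gas phase, at ωB97M-V/def2-TZVP//B3LYP-D3(BJ)/def2-SVP. The calculation gives a 16.6 kcal/mol barrier in electronic energy above the reactant at its lowest located minimum at ωB97M-V/def2-TZVP//B3LYP-D3(BJ)/def2-SVP in the gas phase. The blind forecast of 14.5 kcal/mol for the barrier in electronic energy above the reactant at its lowest located minimum at ωB97M-V/def2-TZVP//B3LYP-D3(BJ)/def2-SVP in the gas phase lies 2.1 kcal/mol under the calculated value.

B: Now add the zero-point energy.

A: That step brings a 16.2 kcal/mol barrier in electronic energy with zero-point energy above the reactant at its lowest located minimum at ωB97M-V/def2-TZVP//B3LYP-D3(BJ)/def2-SVP in the gas phase.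

B: Enthalpy?

A: Enthalpy comes with a 15.8 kcal/mol barrier in enthalpy above the reactant at its lowest located minimum at ωB97M-V/def2-TZVP//B3LYP-D3(BJ)/def2-SVP in the gas phase.

B: And free energy?

A: The harmonic treatment yields a 16.8 kcal/mol barrier in free energy (harmonic, 1 atm) above the reactant at its lowest located minimum at ωB97M-V/def2-TZVP//B3LYP-D3(BJ)/def2-SVP in the gas phase.

B: What is done about the soft vibrations?

A: The treatment of low modes after Grimme places each vibration's entropy between that of a harmonic oscillator and that of a free rotor, closer to the rotor the softer the vibration, while zero-point energy and enthalpy stay harmonic. With it the step shows a 16.7 kcal/mol barrier in free energy (low modes after Grimme, 1 atm) above the reactant at its lowest located minimum at ωB97M-V/def2-TZVP//B3LYP-D3(BJ)/def2-SVP in the gas phase.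

B: And the standard state?

A: The harmonic route arrives at a 16.8 kcal/mol barrier in free energy (harmonic, 1 M) above the reactant at its lowest located minimum at ωB97M-V/def2-TZVP//B3LYP-D3(BJ)/def2-SVP in the gas phase. The route after Grimme arrives at a 16.7 kcal/mol barrier in free energy (low modes after Grimme, 1 M) above the reactant at its lowest located minimum at ωB97M-V/def2-TZVP//B3LYP-D3(BJ)/def2-SVP in the gas phase.

B: Where does the step lead?

A: The path has a reaction energy of -2.4 kcal/mol in electronic energy between the minima at the two ends of the path at B3LYP-D3(BJ)/def2-SVP in the gas phase. The path also has a reaction energy of -2.8 kcal/mol in electronic energy between the minima at the two ends of the path at ωB97M-V/def2-TZVP//B3LYP-D3(BJ)/def2-SVP in the gas phase. The two isomers have a reaction energy of 0.4 kcal/mol in electronic energy between the separate, relaxed molecules of the two sides at ωB97M-V/def2-TZVP//B3LYP-D3(BJ)/def2-SVP in the gas phase. The blind forecast of -1.0 kcal/mol for the reaction energy in electronic energy between the separate, relaxed molecules of the two sides at ωB97M-V/def2-TZVP//B3LYP-D3(BJ)/def2-SVP in the gas phase lies 1.4 kcal/mol under the calculated value and counts as a hit.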